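`C[C:3]#[N+:9][C-:6](c1ccco1)[CH:5]=[CH2:4]`

A methyl group sits on C3 and a furan ring, attached through the carbon next to its oxygen, sits on C6, in the reaction as drawn: `C[C:3]#[N+:9][C-:6](c1ccco1)[CH:5]=[CH2:4]>>C[C:3]1=[N:9][C:6](c2ccco2)=[CH:5][CH2:4]1`. The reactant is an open chain carrying two formal charges, plus on N9 and minus on C6. C3 is triple-bonded to N9, N9 is singly bonded to C6, and C6 also carries a vinyl group, with C5 as its inner carbon and C4 as its methylene end. Both ends of the chain are carbons: C3 at one end, with only the methyl group beyond it, and C4 at the other. The chain closes when C3-C4 forms, a new single bond between those two ends. In the same step C3-N9 goes from a triple to a double bond, C5-C4 drops to a single bond and C6-C5 rises to a double bond. Both formal charges are gone at the end of it. The product is a neutral five-membered ring containing one nitrogen atom.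

42 reactions that we have computed ourselves make up a card (the numbers of one class's reactions, counted together) of this reaction's class: each is, as drawn, a 1,5-electrocyclisation of a C-vinyl nitrile ylide; they all start from a C-vinyl nitrile ylide with methyl on the nitrile carbon and a second group on the carbanion carbon. All energies here are electronic, at ωB97M-V/def2-TZVP//B3LYP-D3(BJ)/def2-SVP in the gas phase, and a barrier is measured from the minimum at the reactant end of the path. The card's barriers have a median of 8.9 kcal/mol; eight of ten lie between 7.8 kcal/mol and 9.3 kcal/mol. For a member left out, the estimate by the others' median lies 0.4 kcal/mol from its calculated barrier on the mean; it comes within two kcal/mol for 98% of the members. Made without this reaction, the estimate is 8.9 kcal/mol. This reaction's barrier from the calculation itself is 9.0 kcal/mol. This barrier lies inside the span in which eight of ten of the card's barriers lie. The estimate stands 0.1 kcal/mol too low, which is smaller than the 0.4 kcal/mol that the card errs by on the mean. At the saddle point, C3-C4: between 2.41 Å and 2.47 Å in eight of ten of the card's reactions, 2.43 Å by the card's estimate, 2.44 Å in the calculation.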